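`Fc1c(F)c(F)c(-c2cc[n:1]cc2)c(F)c1F.[CH2:9]1[O:3][O:6]1`

On the pyridine side the reacting atom is the ring nitrogen N1, which carries no substituent of its own. The pentafluorophenyl group sits on the ring carbon para to N1. The second partner is a three-membered ring of one carbon and two oxygens, with two hydrogens on the carbon and no other group. Its oxygens are O3 and O6, and its carbon is C9. The reaction as drawn is `Fc1c(F)c(F)c(-c2cc[n:1]cc2)c(F)c1F.[CH2:9]1[O:3][O:6]1>>Fc1c(F)c(F)c(-c2cc[n+:1]([O-:3])cc2)c(F)c1F.[CH2:9]=[O:6]`. As drawn, from left to right, this step is an oxidation of a pyridine at nitrogen to its N-oxide by a dioxirane. As drawn, N1-O3 forms, O3-O6 breaks, O3-C9 breaks, and O6-C9 rises to a double bond. The drawn product places a formal positive charge on N1 and a formal negative charge on O3.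

From these structures the forecaster reasoned that the lone pair on N1 would attack O3. It reasoned that the pentafluorophenyl group would pull density from N1 and make it a poorer nucleophile. The forecaster expected this to raise the barrier, but it thought the unsubstituted dioxirane would keep the barrier moderate. The forecaster expected N1-O3 to change before O3-O6. It reasoned that the nitrogen would have to reach in before the peroxide bond was committed to breaking. It expected a strongly exergonic transfer to give an early transition state. The forecaster expected O3-C9 to break past the saddle, and it pictured a second phase of the descent in which formaldehyde would separate. It concluded that the path would run in two stages.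

Now to the calculation. Here the level is B3LYP-D3(BJ)/def2-SVP in the gas phase, energies are told in electronic energy and a barrier is measured from the complex of the two partners, save where something else is named. The charges are IAO charges and the bond orders are of Wiberg's kind, in the IAO basis. Take the distances from O3 to N1, O6 and C9: once 4% of the stretch of the path in which the bonds change lies behind, the electronic energy at B3LYP-D3(BJ)/def2-SVP in the gas phase has come to 9.4 kcal/mol above the complex of the two partners; N1-O3 measures 2.18 Å (bond order 0.10), O3-O6 measures 1.57 Å (0.86), O3-C9 measures 1.37 Å (0.96).

Where does the transition state lie? The transition state is reached at 42% of the stretch of the path in which the bonds change. The blind forecast that the transition state would be early holds: early or late is judged here by the bond orders: on average the three forming and breaking bonds have come 37% of their way at the transition state (early under 40%, late over 60%), which makes it early; the place on the way, in per cent of the stretch, is a second measure.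

How high does the climb go? The calculation gives a 26.5 kcal/mol barrier in electronic energy above the complex of the two partners at ωB97M-V/def2-TZVP//B3LYP-D3(BJ)/def2-SVP in the gas phase. Beside it stands a 17.6 kcal/mol barrier in electronic energy above the complex of the two partners at B3LYP-D3(BJ)/def2-SVP in the gas phase. The blind forecast of 14.0 kcal/mol for the barrier in electronic energy above the complex of the two partners at B3LYP-D3(BJ)/def2-SVP in the gas phase came out 3.6 kcal/mol too low.

Do the two bonds that O3 loses change in step, or one after the other? Along the path O3-C9 lags behind O3-O6. O3-O6 has made half of its change by 38% of the stretch of the path in which the bonds change, and O3-C9 has made half of its change by 66% of that stretch. The blind forecast that N1-O3 would change before O3-O6 along the path stays open: the calculation does not settle it. On the form of the profile, the forecast that the path would run in two stages does not hold: the path runs in one stage.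

Back to O3 and its neighbours N1, O6 and C9: once 96% of the stretch of the path in which the bonds change lies behind, the electronic energy at B3LYP-D3(BJ)/def2-SVP in the gas phase has come to 24.4 kcal/mol below the complex of the two partners; N1-O3 measures 1.27 Å (bond order 1.25), O3-O6 measures 2.50 Å (0.05), O3-C9 measures 2.03 Å (0.16). The path goes on beyond the point at 96% of that stretch: the energy there is still 12.4 kcal/mol above the minimum at the product end of the path. The step as a whole carries a -36.8 kcal/mol reaction energy in electronic energy between the minima at the two ends of the path at B3LYP-D3(BJ)/def2-SVP in the gas phase. B3LYP-D3(BJ)/def2-SVP puts this step's reaction energy too low: on the same geometries ωB97M-V/def2-TZVP gives -28.8 kcal/mol.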